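`CC(=O)[O:4][C@:8]1(C)[N:6]=[N:1]1`

The bonds to be broken are C8-N6 and C8-N1, and no bond has to be made between atoms that stand apart in the reaction `CC(=O)[O:4][C@:8]1(C)[N:6]=[N:1]1>>CC(=O)[O:4][C:8]C.[N:6]#[N:1]`. As drawn, from left to right, this step is a loss of dinitrogen from a diazirine to a carbene.

What is the reactant? In `CC(=O)[O:4][C:8]1(C)[N:6]=[N:1]1` a three-membered ring joins C8, N6 and N1, with a double bond between N6 and N1. Each of these two nitrogens bears nothing beyond the ring: no hydrogen and no other group. No formal charge is drawn on any atom.

What sits at the carbon of the ring? C8 carries two groups outside the ring, a methyl group and an acetoxy group attached through O4. With its two ring bonds, C8 has four single bonds as drawn. O4 links C8 to the carbonyl carbon of the acetyl part, and that carbon bears a second methyl group and a double-bonded oxygen. None of the bonds within the acetyl part changes as drawn.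

What happens at each labelled bond? C8-N6 breaks, and C8-N1 breaks in the same step. The N6-N1 double bond of the ring rises to a triple bond. The O4-C8 bond is drawn single on both sides of the arrow.

What does the step leave? Two molecules stand on the right. One is `[N:6]#[N:1]`, made up of N6 and N1 alone. The other is `C[C:8][O:4]C(C)=O`, where the ring is gone and C8 bears just the methyl group and O4, two bonds in all.

Electronic energies in the gas phase, barriers from the reactant at its lowest located minimum; both levels on geometries from B3LYP-D3(BJ)/def2-SVP. From M06-2X/def2-TZVP to ωB97M-V/def2-TZVP this step's barrier goes from 38.1 kcal/mol to 36.1 kcal/mol: by -2.0 kcal/mol. Eight of ten of the 56 steps of its class computed alike show a move between -2.4 kcal/mol and -1.8 kcal/mol, with a median of -2.1 kcal/mol: this step lies inside that span. In eight of ten or more of these steps the class's median, added to the barrier at M06-2X/def2-TZVP, gave the barrier at ωB97M-V/def2-TZVP to within 0.3 kcal/mol: on a next step of the class computed alike allow for that much. For this step the sum is 36.0 kcal/mol and the barrier at ωB97M-V/def2-TZVP 36.1 kcal/mol: 0.1 kcal/mol apart, within the allowance; without the median added the miss is 2.0 kcal/mol; this step is one of the 56 steps counted.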